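Look at the groups on the reacting atoms in `C[C:3]1(C)O[C:9]1(N)[O:1][C:2](=O)O`. C3 and C9 are two corners of a three-membered ring whose remaining corner is an oxygen. C3 carries two methyl groups. C9 carries an amino group and the oxygen O1, and O1 is tied to C2, the carbon of a carbonic acid unit that has its own carbonyl oxygen and a hydroxyl group. In the product `C[C:3](C)(O[C:9](N)=[O:1])[C:2](=O)O` the three-membered ring is gone. The former ring oxygen links C3 and C9 as a plain bridge, C2 sits on C3 as a carboxylic acid group, and O1 is drawn as a carbonyl oxygen on C9.

Setting the two drawings side by side gives the list of changes. The ring bond C3-C9 breaks. The bond C2-O1 breaks. The carbon-carbon bond C3-C2 forms. The bond C9-O1, drawn single in the reactant, rises to a double bond in the product. The four reacting atoms C3, C9, O1 and C2 make up a four-membered ring at the saddle point.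

What would one expect from the drawings alone? The forecaster reasoned that the small ring and the two heteroatom groups on C9 weaken the ring bond between the carbons. It reasoned that C3 takes on positive character readily, so the cleavage of the ring bond should be the more advanced change. The forecaster thought that the carbonyl group on C2 makes that carbon ready to be captured by C3. It expected the four-atom arrangement to be awkward, and it expected the new carbon-carbon bond at a fully substituted carbon to be only weakly developed at the saddle point. The breaking ring bond was expected to be clearly stretched, and the forming bond was expected to be the longer of the two. The forecaster reasoned that such an awkward arrangement should cost a good deal of energy.

Now the geometry. The saddle point shows 1.93 Å for C3-C9 and 1.52 Å for C2-O1 and 2.23 Å for C3-C2 at the transition state. On the breaking ring bond: the forecast of 2.05 Å for C3-C9 came out 0.12 Å too long, which counts as a hit. On the forming carbon-carbon bond: the forecast of 2.15 Å for C3-C2 came out 0.08 Å too short, which counts as a hit.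

Distances alone do not say how much bonding remains, and for that a definition is needed: charges are IAO charges and bond orders are Wiberg bond orders in the IAO basis, at B3LYP-D3(BJ)/def2-SVP on the data set's geometries. On the ring bond and the carbonate bond: the bond order of C3-C9 at the transition state, 0.29, is smaller than that of C2-O1, 0.70. Counted as shares of each bond's own change, C3-C9 has made 65% of its change in bond order at the transition state, and C2-O1 has made 32% of its change in bond order. For the new bond, C3-C2 has made 31% of its change in bond order. On the ring bond against the new bond: the blind forecast that C3-C9 would be further along than C3-C2 at the transition state holds: at the transition state, C3-C9 is further along than C3-C2. The two remaining bonds can be compared as well: C2-O1 and C3-C2 are about equally far along at the transition state. Averaged, the three forming and breaking bonds have made 43% of their change in bond order on average at the transition state, and the transition state is central.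

Does C3 carry positive charge at that point? The calculation gives C3 with a charge of 0.01 e at the transition state, next to C9 with a charge of 0.61 e.

How high is the saddle point, then? One convention for the energies: unless something else is named, an energy here is an electronic energy at B3LYP-D3/TZVP in the gas phase, and a barrier is counted from the reactant as the data set optimised it on its own. The saddle point and the energies, at B3LYP-D3/TZVP, come from the RGD1 data set, which assigned the saddle point to this reaction with a trained classifier and reports no path followed from it at a DFT level; ours, on the data set's geometries, are the bond orders and charges, at B3LYP-D3(BJ)/def2-SVP. The data set lists this step in the opposite direction: the side told here as the reactant is the one that it lists as the product, and the barrier told here is counted from the data set's own energies of the saddle point and of that side.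

For the climb the calculation gives a barrier in electronic energy at B3LYP-D3/TZVP in the gas phase (above the reactant as the data set optimised it on its own) that comes to 55.1 kcal/mol. On that height: the blind forecast of 38.0 kcal/mol for the barrier in electronic energy at B3LYP-D3/TZVP in the gas phase (above the reactant as the data set optimised it on its own) came out 17.1 kcal/mol too low. For the two sides the calculation gives a reaction energy of -36.8 kcal/mol in electronic energy at B3LYP-D3/TZVP in the gas phase (between the molecules of the two sides, each as the data set optimised it on its own). The way back from the carbamate acid has a 91.9 kcal/mol reverse barrier in electronic energy at B3LYP-D3/TZVP in the gas phase (above the product as the data set optimised it on its own).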